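Which carbon of the triple bond in `CC#Cc1cccnc1` ends up joined to the methylene end of `C/[N+:6]([CH2-:1])=[CH:3]\C`? In that three-atom partner, C1 is the methylene carbon with the formal negative charge, N6 carries a methyl group and the formal positive charge, and C3 carries a hydrogen and a second methyl group. The two ends of the triple bond are distinct as well: in `C[C:8]#[C:4]c1cccnc1`, C4 bears the pyridine ring and C8 bears a methyl group. Each of C1 and C3 must find a new partner among C4 and C8, and two pairings exist.

Path 2 is drawn as `C/[N+:6]([CH2-:1])=[CH:3]\C.C[C:8]#[C:4]c1cccnc1>>C[N:6]1[CH2:1][C:8](C)=[C:4](c2cccnc2)[C@H:3]1C`: C3-C4 and C1-C8 are the new bonds, and the product is `CC1=C(c2cccnc2)[C@@H](C)N(C)C1`. Path 1 is drawn as `C/[N+:6]([CH2-:1])=[CH:3]\C.C[C:8]#[C:4]c1cccnc1>>C[N:6]1[CH2:1][C:4](c2cccnc2)=[C:8](C)[C@H:3]1C`: C3-C8 and C1-C4 are the new bonds, and the product is `C[C:8]1=[C:4](c2cccnc2)[CH2:1][N:6](C)[C@@H:3]1C`. Each product has a ring of five atoms holding N6, C1, C3, C4 and C8, with a double bond between C4 and C8, and C3-N6 drops to a single bond. The two products differ in the neighbour of the carbon bearing the pyridine ring: C3 on path 2, C1 on path 1.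

The fork leaves three questions open. How far have the new bonds come at each transition state? How high is each barrier? In what do the two saddle points differ?

At the transition state of each path the reacting atoms form a ring of five atoms. The bond orders are of Wiberg's kind, in the IAO basis and the charges are IAO charges, at B3LYP-D3(BJ)/def2-SVP. Progress along each path can be taken from the bonds being made. For the pairing of C3 with C4 and C1 with C8, the two forming bonds have made 14% of their change in bond order on average at the transition state of path 2. For the pairing of C3 with C8 and C1 with C4, the two forming bonds have made 17% of their change in bond order on average at the transition state of path 1. As for position along the path, the transition state is early in both paths.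

Now the barriers. Unless something else is named, an energy here is an electronic energy at ωB97M-V/def2-TZVP on geometries from B3LYP-D3(BJ)/def2-SVP in the gas phase and a barrier is counted from the separated molecules. Between the two branches of the fork, from path 2 to path 1 the barrier in electronic energy above the separated molecules at ωB97M-V/def2-TZVP//B3LYP-D3(BJ)/def2-SVP in the gas phase goes up by 1.8 kcal/mol, from -2.6 kcal/mol to -0.8 kcal/mol. On these barriers, path 2 is favoured over path 1, of the paths computed.

How do the two saddle points compare? The two new bonds of each path can be set against each other: the synchronicity at the transition state of path 1, 0.84, is larger than that at the transition state of path 2, 0.71. The carbons of the three-atom partner offer a further contrast. At the methylene end, the charge on C1 at the transition state of path 2, -0.33 e, is more negative than that at the transition state of path 1, -0.30 e. At the other end of that partner, the charge on C3 at the transition state of path 1, -0.15 e, is more negative than that at the transition state of path 2, -0.12 e. The products come next: the reaction energy in electronic energy between the separate, relaxed molecules of the two sides at ωB97M-V/def2-TZVP//B3LYP-D3(BJ)/def2-SVP in the gas phase on path 2, -90.2 kcal/mol, and that on path 1, -90.1 kcal/mol, are about the same. For the level that supplied the geometries, the barrier in electronic energy above the separated molecules at B3LYP-D3(BJ)/def2-SVP in the gas phase on path 2, -6.3 kcal/mol, is lower than that on path 1, -4.0 kcal/mol.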